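`CC[S@+:1]([CH2:4][CH3:9])[CH-:7]C#N`

Study notes, read off the drawing. C7 carries the negative charge and the cyano group. S1, bonded to C7, carries the positive charge and two ethyl groups. One of these ethyl groups has named atoms: C4 is the methylene carbon on S1, and C9 is the methyl carbon beyond it, with H9 among its hydrogens. The step as drawn: `CC[S@+:1]([CH2:4][CH3:9])[CH-:7]C#N>>[CH2:9]=[CH2:4].CC[S:1][CH2:7]C#N`. As drawn, from left to right, this step is an alpha',beta elimination of a free sulfonium ylide over five centres, the ylide carbon taking the beta hydrogen, giving an alkene and a sulfide. The left side is one molecule, the ylide `CC[S+:1]([CH-:7]C#N)[CH2:4][CH3:9]`. The right side is two molecules: ethene `[CH2:9]=[CH2:4]`, made of C4 and C9, and the sulfide `CC[S:1][CH2:7]C#N`, where C7 is a methylene carbon next to the cyano group. New on the product side is the bond H9-C7. Gone are H9-C9 and C4-S1. C9-C4 rises to a double bond. S1 and C7 have no formal charge on the product side, and ethene has none either. Geometries, harmonic frequencies and energies are all computed at B3LYP-D3(BJ)/def2-SVP in the gas phase; both reaction energies are differences between the separate, relaxed molecules of the two sides, product side less reactant side; the class is one in which one molecule becomes two; 298.15 K, every species an ideal gas at 1 atm. The correction of this step is -12.6 kcal/mol: its reaction energy is -8.7 kcal/mol in electronic energy and -21.3 kcal/mol in free energy. By itself the entropy term is -10.9 kcal/mol: each of the two products has translation and rotation of its own, where the one reactant had a single share; the rest of the correction, -1.7 kcal/mol, is zero-point energy and thermal enthalpy. Leaving the class aside and counting all 8,144 computed steps in which one molecule becomes two, none larger than 24 non-hydrogen atoms, the median correction is -15.1 kcal/mol, four in five from -17.1 kcal/mol to -13.3 kcal/mol; without a class to go by, the estimate is the electronic reaction energy less 15.1 kcal/mol, give or take 2.0 kcal/mol. That margin comes from the steps counted, most of which lose a small molecule, and does not hold for every class: many steps that split a molecule take off about 18 kcal/mol. In this class by itself 50 steps are counted: a median correction of -12.9 kcal/mol, with four in five from -13.6 kcal/mol to -11.8 kcal/mol; this step's own correction lies inside that range. For a further step of the class: take 12.9 kcal/mol off its electronic reaction energy to obtain the one in free energy; margin 1.1 kcal/mol, as far as that range reaches from the median; what the margin covers is the correction's spread, not the error of a reaction energy. Worked on this step, the rule by the count of molecules gives -23.8 kcal/mol; computed: -21.3 kcal/mol; 2.5 kcal/mol apart, outside the count's margin of 2.0 kcal/mol. With the class known, -8.7 kcal/mol less 12.9 kcal/mol comes to -21.6 kcal/mol, which leaves 0.3 kcal/mol to the computed -21.3 kcal/mol, inside the class's margin of 1.1 kcal/mol; of the two the class's rule lands nearer.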